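`[CH2:6]=[N+:7]=[N-:1].CC(C)[C:5]1=[CH:8]CCC1`

Two bonds have to be made, C6-C5 and N1-C8, in the reaction `[CH2:6]=[N+:7]=[N-:1].CC(C)[C:5]1=[CH:8]CCC1>>CC(C)[C@@:5]12CCC[C@@H:8]1[N:1]=[N:7][CH2:6]2`. Each new bond joins a carbon of the alkene to one end of the diazo compound. The diazo compound `[CH2:6]=[N+:7]=[N-:1]` brings three atoms in a row. C6 is its methylene end, N7 the central nitrogen with the formal positive charge, and N1 the terminal nitrogen with the formal negative charge. The alkene `CC(C)[C:5]1=[CH:8]CCC1` brings two atoms. C5 and C8 are the two ends of its double bond, and both belong to a ring of five carbons. C5 carries the isopropyl group, and C8 carries one hydrogen. So C6 has to bond to the substituted end of the double bond, and N1 to the end with the hydrogen.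

In the drawn product `CC(C)[C@@:5]12CCC[C@@H:8]1[N:1]=[N:7][CH2:6]2`, C5 is bonded to four carbons and C8 still has its hydrogen. C5, C8, N1, N7 and C6 make up a new ring of five atoms, and it shares C5-C8 with the old ring. C5-C8 drops to a single bond, and C6-N7 drops to a single bond. N7-N1 is drawn double on both sides, and the formal charges are gone.

As drawn, from left to right, this step is a 1,3-dipolar cycloaddition of a diazo compound to an alkene.

Energies come next, and bond orders beside them. What follows is electronic energy at B3LYP-D3(BJ)/def2-SVP in the gas phase, with each barrier counted from the complex of the two partners, wherever nothing else is named. By bond order is meant the Wiberg bond order in the IAO basis, by charge the IAO charge. Watch the distances C6-C5 and N1-C8. In the calculation, 4% into the stretch of the path in which the bonds change, the electronic energy at B3LYP-D3(BJ)/def2-SVP in the gas phase stands at 11.3 kcal/mol above the complex of the two partners; C6-C5 is 2.68 Å long (bond order 0.06), N1-C8 is 2.58 Å long (0.06).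

How high is the barrier on this path? The calculation finds a 19.7 kcal/mol barrier in electronic energy above the complex of the two partners at B3LYP-D3(BJ)/def2-SVP in the gas phase. Beside it stands a 22.2 kcal/mol barrier in electronic energy above the complex of the two partners at ωB97M-V/def2-TZVP//B3LYP-D3(BJ)/def2-SVP in the gas phase.

Where does the transition state lie? The transition state lies at 37% of the stretch of the path in which the bonds change. C6, C5, N1 and C8 are again the atoms to look at. On the computed path, 37% into the stretch of the path in which the bonds change, the electronic energy at B3LYP-D3(BJ)/def2-SVP in the gas phase stands at 19.7 kcal/mol above the complex of the two partners; C6-C5 is 2.29 Å long (bond order 0.33), N1-C8 is 2.28 Å long (0.29).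

The point at 37% of that stretch is not the path's end: its energy stands 48.8 kcal/mol above the minimum at the product end of the path. The computed path has a -29.1 kcal/mol reaction energy in electronic energy between the minima at the two ends of the path at B3LYP-D3(BJ)/def2-SVP in the gas phase.

How far have the two forming bonds come at the transition state? The two forming bonds have made 32% of their change in bond order at the transition state, on average: by that measure (under 40% early, over 60% late) it is early; where it lies on the way, in per cent of the stretch, is another measure. The path has a single stage. With the geometries unchanged, a better level, ωB97M-V/def2-TZVP, gives this step a reaction energy of -36.2 kcal/mol.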